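Which bonds have to change in `C[S@@:9]([CH2:8][C:2](c1ccccc1Cl)=[CH2:6])=[O:1]>>C[S:9][O:1][CH2:6][C:2](c1ccccc1Cl)=[CH2:8]`, and how high is the barrier of this step?

Start with the bonds: one bond forms, C6-O1, and one bond breaks, C8-S9. The step drawn here, read from left to right, is a [2,3]-sigmatropic rearrangement of an allylic sulfoxide or selenoxide (the Mislow-Evans type). Now take the reactant piece by piece. It is a sulfoxide, drawn with a stereocentre at S9. That sulfur carries a methyl group, the doubly bonded oxygen O1 and the methylene carbon C8. C8 is joined to C2, and C2 carries a benzene ring and the double bond to the methylene end C6. The benzene ring has a chlorine atom on the ring carbon next to the one joined to C2. So C8, C2 and C6 make up the allyl unit, with sulfur on C8 and an open methylene end at C6.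

The oxygen has to reach that open end. As drawn, three further bonds change their order along the way: C2-C8 rises to a double bond, C6-C2 drops to a single bond, and S9-O1 drops to a single bond. At the saddle point the reacting atoms O1, S9, C8, C2 and C6 form a ring of five atoms. The methyl group on sulfur and the chlorinated benzene ring take part in none of these bond changes.

In the product, the new C6-O1 bond makes O1 the link between S9 and C6. S9 now bears the methyl group and O1, and it is drawn with no stereocentre. C2 still carries the chlorinated benzene ring, and C8 is now the methylene end of its double bond.

Electronic energies in the gas phase, barriers from the reactant at its lowest located minimum; both levels on geometries from B3LYP-D3(BJ)/def2-SVP. +6.8 kcal/mol: by so much this step's barrier moves from B3LYP-D3(BJ)/def2-SVP, 13.1 kcal/mol, to B3LYP-D3(BJ)/def2-TZVP, 19.9 kcal/mol. Eight of ten of the 63 steps of its class computed alike show a move between +2.4 kcal/mol and +6.9 kcal/mol, with a median of +5.6 kcal/mol: this step lies inside that span. For a next step of this class computed alike: add the class's median to the barrier at B3LYP-D3(BJ)/def2-SVP and allow for 3.2 kcal/mol: in eight of ten or more of these steps the sum lay that near the barrier at B3LYP-D3(BJ)/def2-TZVP. This step's own sum, 18.7 kcal/mol, misses its barrier at B3LYP-D3(BJ)/def2-TZVP by 1.2 kcal/mol: within the allowance; taken as it is, the barrier at B3LYP-D3(BJ)/def2-SVP misses that at B3LYP-D3(BJ)/def2-TZVP by 6.8 kcal/mol; this step is itself among the 63 steps counted.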